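Four bonds are at stake: in `CC[C:6](C)=[C:7]=O.C1[CH:3]=[CH:8]1>>CC[C@@:6]1(C)[C:7](=O)[C@@H:3]2C[C@H:8]12`, C6-C8 forms, C7-C3 forms, C6-C7 drops to a single bond and C3-C8 drops to a single bond. As drawn, from left to right, this step is a [2+2] cycloaddition of a ketene with an alkene to a cyclobutanone. The ketene `CC[C:6](C)=[C:7]=O` is a short cumulated unit of three atoms, C6, C7 and the oxygen, with a double bond on each side of C7. C6 is the terminal carbon of that unit; it carries a methyl group and an ethyl group and has no hydrogen. C7 has just two neighbours, C6 and the oxygen, and carries no substituent at all. The alkene `[CH:8]1=[CH:3]C1` is cyclopropene, a three-membered ring made of C3, C8 and one methylene carbon, with the double bond between C3 and C8 inside the ring. C3 and C8 each carry one hydrogen and are both joined to the methylene carbon, so the two alkene carbons are alike as drawn. The labels settle the pairing: C6 meets C8, and C7 meets C3. The methylene carbon has no bond that changes, and the carbon-oxygen double bond at C7 is drawn on both sides of the reaction. In the product `CC[C@@:6]1(C)[C:7](=O)[C@@H:3]2C[C@@H:8]21`, a new four-membered ring of C6, C7, C3 and C8 shares the C3-C8 bond with the three-membered ring of the alkene. C6 is now a quaternary carbon, C7 is a ketone carbon, and C6, C3 and C8 are drawn as stereocentres. Counted from the separated molecules: electronic energies, gas phase, geometries from B3LYP-D3(BJ)/def2-SVP throughout. 14.3 kcal/mol at B3LYP-D3(BJ)/def2-SVP, 19.6 kcal/mol at ωB97M-V/def2-TZVP: this step's barrier moves by +5.3 kcal/mol between the two. The 87 steps of its class computed alike show +5.5 kcal/mol in the median for that change, eight of ten between +4.8 kcal/mol and +6.7 kcal/mol: this step lies inside that span. In eight of ten or more of these steps the class's median, added to the barrier at B3LYP-D3(BJ)/def2-SVP, gave the barrier at ωB97M-V/def2-TZVP to within 1.2 kcal/mol: on a next step of the class computed alike allow for that much. This step's own sum, 19.8 kcal/mol, misses its barrier at ωB97M-V/def2-TZVP by 0.2 kcal/mol: within the allowance; with nothing added the two barriers lie 5.3 kcal/mol apart; this step is itself among the 87 steps counted.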